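One group differs, and I start there. The cyanomethyl member reacts like this: `C[C@H:5]([CH2:7]CCC#N)[N+:9](C)(C)[O-:2]>>C/[CH:5]=[CH:7]\CCC#N.C[N:9](C)[OH:2]`. The ethyl member starts from `CCC[CH2:7][C@@H:5](C)[N+:9](C)(C)[O-:2]`. The labels mean the same in both. I walk out from C7 along the chain. The next atom is a methylene, and that methylene carries the varied group: cyanomethyl in one member, ethyl in the other. Everything else is the same, stereocentre at C5 and dimethylamine oxide end included.

Now the reacting atoms. O2 carries the negative formal charge and N9 the positive one. H7 must leave C7 and land on O2. H7-O2 forms. H7-C7 breaks. C5-N9 breaks. C7-C5 rises to a double bond. The methylene next to C7 changes none of its bonds. The varied group therefore stands on no reacting atom and next to none. It begins two bonds out from C7.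

I have three questions. Does a group out there touch the barrier at all? Does it touch H7-C7, the bond on its side of the molecule? Does it touch the charge on C7?

The barrier comes first, and I need my terms for it. The setting, unless another is named: electronic energy, ωB97M-V/def2-TZVP//B3LYP-D3(BJ)/def2-SVP, the gas phase, with a barrier measured from the reactant at its lowest located minimum. In the calculation, from the cyanomethyl member to the ethyl member the barrier in electronic energy above the reactant at its lowest located minimum at ωB97M-V/def2-TZVP//B3LYP-D3(BJ)/def2-SVP in the gas phase goes up by 1.5 kcal/mol, from 27.1 kcal/mol to 28.6 kcal/mol.

Now I look inside each saddle point. Bond orders are Wiberg bond orders in the IAO basis and charges are IAO charges, at B3LYP-D3(BJ)/def2-SVP. I take H7-C7 to begin with, and I set it against its partner bonds one member at a time. For H7-C7 against H7-O2, H7-C7 and H7-O2 are about equally far along at the transition state of the ethyl member. For C5-N9 against H7-C7, C5-N9 and H7-C7 are about equally far along at the transition state of the cyanomethyl member.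

Then comes the bond that forms at oxygen. How does H7-O2 stand against C5-N9 in the cyanomethyl member? C5-N9 and H7-O2 are about equally far along at the transition state of the cyanomethyl member.

Where on the path do the two saddle points sit? In the computed structures, the transition state is central in both members.

I widen the view to the remaining reacting atoms and the bonds as a set. The two members are about the same in the mean share of their change in bond order that the three forming and breaking bonds have made, the charge on H7, the charge on C5, the charge on N9, the charge on O2 and the synchronicity, all at the transition state.

That leaves C7, the atom that gives up H7. The computed structures carry C7 with a charge of -0.31 e at the transition state of the cyanomethyl member and C7 with a charge of -0.29 e at the transition state of the ethyl member.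

Where does each step end, once the two products have parted? In the calculation, the reaction energy in electronic energy between the separate, relaxed molecules of the two sides at ωB97M-V/def2-TZVP//B3LYP-D3(BJ)/def2-SVP in the gas phase for the cyanomethyl member, 6.7 kcal/mol, and that for the ethyl member, 6.4 kcal/mol, are about the same.

One check remains: the barrier again, at the level that built the geometries. The barrier in electronic energy above the reactant at its lowest located minimum at B3LYP-D3(BJ)/def2-SVP in the gas phase for the ethyl member, 19.9 kcal/mol, is higher than that for the cyanomethyl member, 16.2 kcal/mol.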